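Let us begin with the ring of atoms in which the bonds change: at the transition state of `c1coc(/[CH:6]=[CH:8]\[CH2:3][O:7][CH:5]=[CH2:9])n1>>c1coc([C@@H:6]([CH2:9][CH:5]=[O:7])[CH:8]=[CH2:3])n1`, the six reacting atoms C3, O7, C5, C9, C6 and C8 form a ring, and that ring is a boat. Where do those atoms come from? Read the left-hand structure from one end. C9 is a terminal methylene carbon, double-bonded to C5. C5 carries one hydrogen and is bonded to O7, so you have a vinyl group on oxygen. O7 is also bonded to C3, a methylene carbon, and C3 is bonded to C8. C8 is double-bonded to C6, and C6 bears the oxazole ring, attached through the ring carbon that lies between its oxygen and its nitrogen. The double bond between C6 and C8 is drawn cis, with the oxazole ring and C3 on the same side. What do you have, then? An allyl vinyl ether, with a chain that runs C9, C5, O7, C3, C8, C6.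

What happens to the bonds of that chain? C9-C6 forms between its two ends, and O7-C3 breaks at its middle. Now follow the double bonds. C9-C5 drops to a single bond and C5-O7 rises to a double bond, so C5 ends as the carbonyl carbon of an aldehyde. At the other end, C8-C6 drops to a single bond and C3-C8 rises to a double bond, so C3 and C8 end as a vinyl group. All of this happens in the same step, a Claisen rearrangement. Now look at C6 in the right-hand structure. It carries a hydrogen, the oxazole ring, the vinyl group and the C9 methylene that links it to the aldehyde: four different groups, so the product has a stereocentre at C6. No bond of the oxazole ring changes.

How high is the barrier to this rearrangement? Energies are electronic, at B3LYP-D3(BJ)/def2-SVP; the barrier is counted from the minimum at the reactant end of the path; each number in a solvent rests on single points at the gas-phase geometries and is set against the gas phase; 0.5 kcal/mol or less counts as about the same. The calculation assigns the step a barrier of 33.8 kcal/mol in the gas phase. In the conductor-like model acetonitrile lowers the barrier by 1.6 kcal/mol and toluene lowers it by 0.8 kcal/mol. In SMD acetonitrile lowers the barrier by 1.1 kcal/mol and toluene lowers it by 0.6 kcal/mol. For each solvent the two continuum models, the conductor-like one and SMD, give barriers within 0.5 kcal/mol of each other. The charges are IAO charges. The labelled atoms are the chain atoms C3, O7, C5, C9, C6 and C8 as drawn, and at them C9-C6 forms, O7-C3 breaks, C5-O7 rises to a double bond, C3-C8 rises to a double bond, C9-C5 drops to a single bond and C8-C6 drops to a single bond. Signs aside, the labelled atoms bear 0.17 e more charge at the transition state than at the reactant end of the path. Of every 100 steps computed alike whose labelled atoms bear over 0.10 e more charge, signs aside, at the transition state, acetonitrile in the conductor-like model lowers the barrier in 64, leaves it about the same in 20 and raises it in 16: this step is one of the 64 with the lower barrier; in SMD acetonitrile lowers this step's barrier.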